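What exactly changes between the two sides of this step, atom by atom?

Let us read it off the drawing, group by group: `C[C:2]([CH3:5])=[C:10](C)[N-:3][N+:4]#[C:9]c1ccccc1Cl>>C[C:2](=[CH2:5])/[C:10](C)=[N:3]\[N:4]=[CH:9]\c1ccccc1Cl`. The hydrogen H5 sits on C5, a methyl carbon attached to C2. C2 also carries another methyl group and a double bond to C10. C10 carries a methyl group of its own and N3. At the other reacting atom, C9 bears a phenyl ring with chlorine ortho to C9, and a triple bond to N4. As drawn, from left to right, this step is a [1,6] shift of hydrogen from a methyl group, cis to the dipole on the far carbon of the vinyl group, to the nitrile carbon of an N-vinyl nitrile imine, giving an azine. This shift is one of two rival steps of this nitrile imine, and this calculation does not show it to beat the other, ring closure to a 4H-pyrazole.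

On the left stands the nitrile imine: N3 carries the formal negative charge, N4 the formal positive charge, and the chain C5, C2, C10, N3, N4, C9 runs from the methyl carbon to the nitrile carbon. On the right stands the azine, which has no formal charge, with two carbon-nitrogen double bonds, C10-N3 and N4-C9, one on each side of the nitrogen-nitrogen bond. The new bond is H5-C9: H5 passes from C5 to C9, and H5-C5 is lost. C9 ends up with the former H5, its chlorinated ring and N4. C5 becomes a methylene end, and C5-C2 rises to a double bond. C2-C10 drops to a single bond. C10-N3 rises to a double bond. N4-C9, drawn triple in the reactant, is drawn double in the product.

One set of geometries, optimised at B3LYP-D3(BJ)/def2-SVP, serves both levels; each reaction energy is taken between the reactant and the product, each at its lowest located minimum; the comparison is of electronic energies in the gas phase. The reaction energy of this step is -23.3 kcal/mol at M06-2X/def2-TZVP, -28.4 kcal/mol at ωB97M-V/def2-TZVP; that is a shift of -5.1 kcal/mol. In this class, with 99 steps counted, the same change of level shifts the reaction energy by -3.7 kcal/mol in the median, by -5.1 kcal/mol to -2.9 kcal/mol in eight of ten; this step is among those counted and lies at the lower end of that span. As to a further step of the class, take 3.7 kcal/mol off its reaction energy at M06-2X/def2-TZVP to estimate the one at ωB97M-V/def2-TZVP; 1.4 kcal/mol is the margin, as far as that span reaches from the median; it is the shift's spread that the margin measures: how near either level comes to the true value is another matter. For this step the rule yields -23.3 kcal/mol less 3.7 kcal/mol, that is -27.0 kcal/mol; the value computed at ωB97M-V/def2-TZVP is -28.4 kcal/mol, 1.4 kcal/mol away, inside the margin; the rule aside, 5.1 kcal/mol separates the value at M06-2X/def2-TZVP from the value at ωB97M-V/def2-TZVP.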